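In `Cl/[C:1]([CH3:4])=[CH:2]/[CH:3]=[O:5]>>Cl[C:1](=[CH2:4])/[CH:2]=[CH:3]\[OH:5]`, the groups beside the reacting atoms can be read directly from the drawing. The reactant `[CH3:4]/[C:1](Cl)=[CH:2]\[CH:3]=[O:5]` has a methyl group on C1, and H4 is one of the three hydrogens on its carbon, C4. C1 also bears the chlorine atom and is double-bonded to C2. C2 bears one hydrogen and is joined by a single bond to C3, the carbon of the aldehyde group, whose oxygen is O5. As drawn, from left to right, this step is a [1,5] sigmatropic shift of hydrogen from a methyl group, cis to the carbonyl group, to the oxygen of an enone or enal, giving a dienol. The H4-C4 bond breaks and the H4-O5 bond forms. C4-C1 rises to a double bond and C1-C2 drops to a single bond. C2-C3 rises to a double bond and C3-O5 drops to a single bond. In the product `[CH2:4]=[C:1](Cl)/[CH:2]=[CH:3]\[OH:5]`, C4 is a methylene end, and O5 is the oxygen of a hydroxyl group on C3. Both barriers are electronic energies in the gas phase, counted from the reactant at its lowest located minimum, on geometries from B3LYP-D3(BJ)/def2-SVP. From M06-2X/def2-TZVP to ωB97M-V/def2-TZVP this step's barrier goes from 28.9 kcal/mol to 29.5 kcal/mol: by +0.6 kcal/mol. The moves of 225 steps computed alike in its class have the median +0.5 kcal/mol; the middle eight tenths reach from +0.2 kcal/mol to +0.8 kcal/mol: this step lies inside that span. For a next step computed alike expect the barrier at ωB97M-V/def2-TZVP within 0.3 kcal/mol of its barrier at M06-2X/def2-TZVP plus the class's median: eight of ten or more of the steps counted came within the allowance. With no median added, this step's two barriers, 28.9 kcal/mol and 29.5 kcal/mol, are 0.6 kcal/mol apart; the sum with the median is 29.4 kcal/mol, 0.1 kcal/mol the distance left: within the allowance. The 225 steps counted include this step.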